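A student asks: how high is the barrier of this step, when one saddle point can be quoted as several numbers?

Let us read the drawing together: `CC(=O)/[CH:5]=[CH:7]/[CH:3]=[CH2:9].COC(=O)C[CH:1]=[O:2]>>COC(=O)C[C@H:1]1[C@@H:5](C(C)=O)[CH:7]=[CH:3][CH2:9][O:2]1`. C5 carries the acetyl group, and C7 and C3 link it to the methylene end C9. C1 is the aldehyde carbon, bonded to O2, and next to C1 stands a methylene that bears the methyl ester group. C5-C1 forms and C9-O2 forms, so a ring of six atoms closes. C7-C3 rises to a double bond, while C5-C7, C3-C9 and C1-O2 each drop to a single bond. The step drawn here, read from left to right, is a hetero-Diels-Alder reaction of a diene with a heterodienophile.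

What might one foresee from the structures alone? The forecaster reasoned that the acetyl group would make the diene a poor donor. It thought the aldehyde would be electron-poor as well. Neither molecule should then push density into the other, and the transition state should rely mostly on ring-forming overlap. With no acid or catalyst present, the forecaster expected a demanding climb. The forecaster also expected the trade of pi bonds for sigma bonds to release energy. It reasoned that the acetyl group would lose its conjugation with the diene, and that this would trim the gain.

Now to the calculation. Unless something else is named, barriers are counted from the separated molecules and given in electronic energy, in the gas phase, at ωB97M-V/def2-TZVP//B3LYP-D3(BJ)/def2-SVP. The bare saddle point stands at a 20.5 kcal/mol barrier at ωB97M-V/def2-TZVP//B3LYP-D3(BJ)/def2-SVP in the gas phase, in electronic energy, above the separated molecules. The blind forecast of 32.0 kcal/mol for the barrier in electronic energy above the separated molecules at ωB97M-V/def2-TZVP//B3LYP-D3(BJ)/def2-SVP in the gas phase turned out 11.5 kcal/mol too high.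

Zero-point energy is the next kind, with a 23.3 kcal/mol barrier at ωB97M-V/def2-TZVP//B3LYP-D3(BJ)/def2-SVP in the gas phase, in electronic energy with zero-point energy, above the separated molecules. The enthalpy of activation is the heat content of the saddle point minus that of the separated molecules, with zero-point and thermal motion included. Here the calculation places a 21.9 kcal/mol barrier at ωB97M-V/def2-TZVP//B3LYP-D3(BJ)/def2-SVP in the gas phase, in enthalpy, above the separated molecules. Free energy in its harmonic form comes to a 38.6 kcal/mol barrier at ωB97M-V/def2-TZVP//B3LYP-D3(BJ)/def2-SVP in the gas phase, in free energy (harmonic, 1 atm), above the separated molecules. The treatment of low modes brings a 38.5 kcal/mol barrier at ωB97M-V/def2-TZVP//B3LYP-D3(BJ)/def2-SVP in the gas phase, in free energy (low modes after Grimme, 1 atm), above the separated molecules. The standard state is the remaining choice, and there we have a 36.7 kcal/mol barrier at ωB97M-V/def2-TZVP//B3LYP-D3(BJ)/def2-SVP in the gas phase, in free energy (harmonic, 1 M), above the separated molecules, and a 36.6 kcal/mol barrier at ωB97M-V/def2-TZVP//B3LYP-D3(BJ)/def2-SVP in the gas phase, in free energy (low modes after Grimme, 1 M), above the separated molecules.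

Where does the step lead? The path shows a -20.3 kcal/mol reaction energy at ωB97M-V/def2-TZVP//B3LYP-D3(BJ)/def2-SVP in the gas phase, in electronic energy, between the minima at the two ends of the path. The geometry's level shows a -15.6 kcal/mol reaction energy at B3LYP-D3(BJ)/def2-SVP in the gas phase, in electronic energy, between the minima at the two ends of the path. The calculation also holds a -26.9 kcal/mol reaction energy at ωB97M-V/def2-TZVP//B3LYP-D3(BJ)/def2-SVP in the gas phase, in electronic energy, between the separate, relaxed molecules of the two sides. The blind forecast of -18.0 kcal/mol for the reaction energy in electronic energy between the separate, relaxed molecules of the two sides at ωB97M-V/def2-TZVP//B3LYP-D3(BJ)/def2-SVP in the gas phase turned out 8.9 kcal/mol too high.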